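`C[C:4]#[N+:2][C-:9](C)[C:5](C)=[O:1]>>C[c:4]1[n:2][c:9](C)[c:5](C)[o:1]1`

`C[C:4]#[N+:2][C-:9](C1CCCC1)[C:5](C)=[O:1]>>C[c:4]1[n:2][c:9](C2CCCC2)[c:5](C)[o:1]1`

Taken from left to right as drawn, each of the two reactions is a ring closure of a C-acyl nitrile ylide to an oxazole.

The methyl member and the cyclopentyl member both work on the same chain of five atoms: O1, C5, C9, N2 and C4. On the left-hand side of each stands a molecule in which that chain is open. C4 carries a methyl group and is triple-bonded to N2, which has the formal plus charge. N2 is joined to C9, which has the formal minus charge. C9 also carries an acyl group, made up of C5, O1 and a methyl group on C5. On the right-hand side of each stands an oxazole, a five-membered ring with no formal charges. The new bond is C4-O1, and it closes the ring. No link between two atoms is lost outright. C5-O1 drops to a single bond, C9-C5 rises to a double bond, and C4-N2 drops from a triple to a double bond. The one group that is changed is a methyl group in the methyl member and a cyclopentyl group, joined through one of its ring carbons, in the cyclopentyl member. On both sides that group stands directly on C9, an atom of the changing bond C9-C5.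

A difference of 1.0 kcal/mol or less is too close to call; above that, the lower reaction energy is the more negative or less positive one; what is compared throughout is the reaction energy at B3LYP-D3(BJ)/def2-SVP in the gas phase; either member's reaction energy is a difference between the reactant and the product, each at its lowest located minimum: right-hand side less left-hand side; the same structures, optimised at B3LYP-D3(BJ)/def2-SVP, are used for both kinds of energy, and the harmonic frequencies come from that level; zero-point correction means adding, for each molecule, the energy that its harmonic vibrations keep at absolute zero.

For the reaction energy in electronic energy the calculation returns -44.0 kcal/mol for the methyl member and -42.0 kcal/mol for the cyclopentyl member; the methyl member's reaction energy is the lower of the two, by 2.0 kcal/mol.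

In the zero-point-corrected energy the reaction energy of the methyl member is -41.5 kcal/mol and that of the cyclopentyl member -39.8 kcal/mol: the methyl member is lower in reaction energy by 1.7 kcal/mol.

On paper, the cyclopentyl member's reaction forwards and the methyl member's backwards add up to an exchange, whose energy is the cyclopentyl member's reaction energy less the methyl member's.

From electronic energy to the zero-point-corrected energy, +2.5 kcal/mol is the shift of the methyl member's reaction energy and +2.2 kcal/mol that of the cyclopentyl member's; with its sign, the difference is +2.0 kcal/mol before and +1.7 kcal/mol after the change, 0.3 kcal/mol apart.

For 40 counted pairs from 41 reactions of the class, 0.1 kcal/mol is the median size of a difference's change, 2.4 kcal/mol that of a reaction energy's shift; in eight pairs out of ten the change is 0.2 kcal/mol or less; a lower member can be named in electronic energy in 29 pairs: in the zero-point-corrected energy the same member is lower in 29, the other in none, and the call is too close in none; this pair was itself counted for the class.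

Given a further pair from this class, take the difference in the zero-point-corrected energy to be its value in electronic energy: within 0.2 kcal/mol of that value eight times out of ten; the lower member stays the lower in 29 of 29 pairs that can be ranked; a difference changes by 0.1 kcal/mol in the median, a reaction energy on its own shifts by 2.4 kcal/mol: at least twice as much; agreement between the two settings is counted; the accuracy of the harmonic treatment is a separate matter.

The rule, applied to this pair, misses by 0.3 kcal/mol, outside the 0.2 kcal/mol allowed; the ranking is the same both times: the methyl member lies lower in electronic energy and in the zero-point-corrected energy.

How often such an estimate holds was counted on some computed cases of the class; for further cases it may hold less often.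

With the geometries unchanged, a better level, ωB97M-V/def2-TZVP, gives electronic reaction energies of -52.3 kcal/mol for the methyl member and -50.7 kcal/mol for the cyclopentyl member.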